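On the azide side of `Fc1cccc([N:4]=[N+:3]=[N-:9])c1.COC[C:1]#[CH:8]>>COC[c:1]1[n:9][n:3][n:4](-c2cccc(F)c2)[cH:8]1` a 3-fluorophenyl group sits on N4, the nitrogen at the substituted end of the azide, while the terminal N9 carries no group. On the alkyne side, `[CH:8]#[C:1]COC`, the terminal C8 bears a hydrogen and the internal C1 bears a methoxymethyl group. Two bonds form, N4-C8 and N9-C1, and the five-membered triazole ring of `COC[c:1]1[cH:8][n:4](-c2cccc(F)c2)[n:3][n:9]1` closes. All six members share this alkyne and these two new bonds. They differ in one place only: the group on N4, which stands directly on a reacting atom and is separated from N9 by N3.

The drawn structures sort these groups into two sets. In two members N4 is bonded to a carbon of a fluorinated benzene ring, with the fluorine meta to the azide in `[N-:9]=[N+:3]=[N:4]c1cccc(F)c1` and para to it in `[N-:9]=[N+:3]=[N:4]c1ccc(F)cc1`. In the other four N4 is bonded to a saturated carbon. That carbon bears an oxygen in the methoxymethyl azide `COCN=[N+]=[N-]`, a methyl group in the ethyl azide `CCN=[N+]=[N-]`, two methyl groups in the isopropyl azide `CC(C)N=[N+]=[N-]` and a carbon-carbon double bond in the allyl azide `C=CCN=[N+]=[N-]`.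

The forecaster reasoned that the order of the barriers would be set by the group on N4, with the alkyne held fixed. It reasoned that a benzene ring would conjugate with the azide and spread the developing charge, and that the fluorine would draw density away. The two fluorophenyl azides were therefore expected to have the lowest barriers. The forecaster argued that a meta fluorine should withdraw from the nitrogen with nothing given back, whereas a para fluorine should return some density. The 3-fluorophenyl member should accordingly lie slightly below the 4-fluorophenyl member. Among the other four, the oxygen of the methoxymethyl group was expected to pull the azide orbitals down and give the lowest barrier of that set. The allyl member should come next, since its double bond would add some polarizability and donate less than a saturated chain. Ethyl should come after it as a plain donating group. Isopropyl should be highest of all, since it would release electrons most strongly and would also get in the way of the forming N4-C8 bond.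

The setting, unless another is named: electronic energy, ωB97M-V/def2-TZVP//B3LYP-D3(BJ)/def2-SVP, the gas phase, with a barrier measured from the separated molecules.

Now the six barriers. The blind forecast that the barriers would rise in the order the 3-fluorophenyl member, the 4-fluorophenyl member, the methoxymethyl member, the allyl member, the ethyl member and the isopropyl member stays open: the calculation does not settle it: in rising order of the barrier in electronic energy above the separated molecules at ωB97M-V/def2-TZVP//B3LYP-D3(BJ)/def2-SVP in the gas phase: the methoxymethyl member, 17.9 kcal/mol, and the allyl member, 18.0 kcal/mol, and the ethyl member, 18.0 kcal/mol, and the isopropyl member, 18.2 kcal/mol, and the 3-fluorophenyl member, 18.7 kcal/mol, and the 4-fluorophenyl member, 18.7 kcal/mol, about the same. Across the six azides the calculation finds a range of 0.8 kcal/mol between the lowest and the highest value of the barrier in electronic energy above the separated molecules at ωB97M-V/def2-TZVP//B3LYP-D3(BJ)/def2-SVP in the gas phase in the series.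

Which other quantity changes from member to member? The reaction energy comes next. In rising order of the reaction energy in electronic energy between the separate, relaxed molecules of the two sides at ωB97M-V/def2-TZVP//B3LYP-D3(BJ)/def2-SVP in the gas phase: the ethyl member, -76.8 kcal/mol, and the allyl member, -76.5 kcal/mol, and the isopropyl member, -76.3 kcal/mol, and the methoxymethyl member, -75.8 kcal/mol, about the same; the 4-fluorophenyl member, -73.3 kcal/mol, and the 3-fluorophenyl member, -72.7 kcal/mol, about the same.

The structure at the saddle point is the next thing to ask about. By bond order is meant the Wiberg bond order in the IAO basis, by charge the IAO charge, at B3LYP-D3(BJ)/def2-SVP. The transition state is early in all six members. How far have the two new bonds come? N4-C8 stands at 21% of its change in bond order at the transition state of the 3-fluorophenyl member, and N9-C1 stands at 23% of its change in bond order. N9-C1 and N4-C8 are about equally far along at the transition state of the 3-fluorophenyl member. The isopropyl azide offers a second case: N4-C8 stands at 23% of its change in bond order at the transition state of the isopropyl member, and N9-C1 stands at 20% of its change in bond order. For this azide, at the transition state of the isopropyl member, N4-C8 and N9-C1 are about equally far along.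

What of the distance across the new bond to the terminal alkyne carbon? Three of the azides have N4-C8 measuring 2.22 Å at the transition state of the 3-fluorophenyl member, N4-C8 measuring 2.21 Å at the transition state of the 4-fluorophenyl member and N4-C8 measuring 2.18 Å at the transition state of the allyl member. The remaining three azides have N4-C8 measuring 2.17 Å at the transition state of the methoxymethyl member, N4-C8 measuring 2.17 Å at the transition state of the ethyl member and N4-C8 measuring 2.16 Å at the transition state of the isopropyl member.

The last quantity is the charge on the atom that carries the varied group. The same saddle points give N4 with a charge of -0.17 e at the transition state of the 3-fluorophenyl member, N4 with a charge of -0.17 e at the transition state of the 4-fluorophenyl member and N4 with a charge of -0.20 e at the transition state of the allyl member. The other three azides have N4 with a charge of -0.22 e at the transition state of the methoxymethyl member, N4 with a charge of -0.19 e at the transition state of the ethyl member and N4 with a charge of -0.20 e at the transition state of the isopropyl member.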